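`CC(=O)N(C)Cc1ccc[c:6]([C:1](=[O:2])[N:4]([CH3:3])[CH2:5][c:7]2cc3ccccc3n2C)c1`

The drawing opens at an acetyl group on a nitrogen that also carries a methyl group. A methylene links that nitrogen to a benzene ring, and meta to this link the ring atom C6 bears the carbonyl carbon C1, which holds O2 and N4. N4 in turn carries the methyl carbon C3 and the methylene carbon C5, and C5 leads to C7, a ring carbon of an indole whose ring nitrogen bears a methyl group. The moving part is the bond C1-N4, between the carbonyl carbon and that nitrogen. No bond forms or breaks, and start and end are drawn alike. What happens here is a rotation around the bond from carbon to nitrogen of a tertiary amide.

The forecaster read C1-N4 as a bond with partial double-bond character, the lone pair on N4 being shared with the carbonyl C1-O2, and reasoned that turning it breaks that sharing and leaves N4 clearly pyramidal at the transition state, its lone pair lying roughly in the carbonyl plane. The aryl ring on C1 was judged to cheapen the turn relative to a simple acetyl amide, as it competes weakly for the carbonyl's electrons and its bulk strains the planar ground form. That strain, the forecaster reasoned, forces the ring well out of the amide plane and eases at the transition state, where the ring can turn toward conjugation with the carbonyl and steady the rotated form a little. The meta substituent with the other amide seemed too remote to matter electronically, and the methylindolyl group on C5, for all its steric pressure and possible weak contacts, seemed unable to shift the barrier much. Start and end were taken to lie close in energy. With no surrounding medium to stabilise the polar ground form, the barrier was placed below what a polar environment gives. The axis was pictured stretching as the bond lost its double-bond character and approached a single bond to a pyramidal nitrogen.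

Both geometries and energies stem from OrbMol v2, a neural network potential. At the start C3 stands on the side of O2, and at the end C5 does. The account begins with the axis itself. C1-N4 moves from 1.37 Å through 1.44 Å at the transition state to 1.36 Å. For the axis at the saddle point the guess, 1.44 Å, equals what was computed. The potential was trained to match ωB97M-V with def2-TZVPD. The torsions carry the turn. The torsion angle O2-C1-N4-C3 reads 68° at the transition state, against about 5° at the start and about 170° at the end. The torsion angle O2-C1-N4-C5 is about -155° at the start, -61° in the transition state and about -10° at the end. At the transition state C3 and C5 straddle the carbonyl plane and lean toward O2. The sum of the three bond angles at N4 reads about 335° in the transition state, against 358° at the start and 360° at the end. The neighbouring bonds come next. At the start C1-O2 is 1.22 Å, at the saddle point 1.21 Å, at the end 1.22 Å. C1-C6 goes from 1.50 Å at the start to 1.49 Å at the transition state and to 1.50 Å at the end. The motion also reaches beyond the amide. A turn about C6-C1 comes with the motion. The group joined through N4-C5 turns as well. At the saddle point the torsion angle C1-N4-C5-C7 comes to 71°; it is about 115° at the start and about 120° at the end. The energies remain.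

The measure is gas-phase electronic energy, from the starting minimum. The rotation takes a climb of 15.3 kcal/mol to the saddle point. A single starting conformer underlies the barrier. For the barrier the guess was 14.5 kcal/mol, 0.8 kcal/mol too low. End minus start is -0.5 kcal/mol, too little to call one the lower. Just one of the two ways over the top was followed.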